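`C[C:9](=O)[OH:5].C/[CH:8]=[N:2]/O`

Start with the bonds to be made and broken, which you read off the labelled atoms C9, N2, C8 and O5 in this reaction: `C[C:9](=O)[OH:5].C/[CH:8]=[N:2]/O>>C[C:9](=O)[N:2](O)[CH:8](C)[OH:5]`. A class here gathers steps in which the same bonds change; in this step a carbon-nitrogen bond forms, a carbon-oxygen bond forms, a carbon-oxygen bond breaks and a carbon-nitrogen double bond becomes a single bond; its fellow members are steps that start from two molecules, from a public data set, recomputed here. Membership goes by the changing bonds and by which of them share an atom, not by what else the molecules bear; the largest member has 10 non-hydrogen atoms. What are you looking at on the left? One molecule is acetic acid. Its carboxyl carbon C9 bears a methyl group, a carbonyl oxygen and the hydroxyl oxygen O5, and O5 bears a hydrogen. The other molecule is the oxime of acetaldehyde. Its carbon C8 bears a methyl group and a hydrogen, and C8 is double-bonded to N2, which bears a hydroxyl group. Which bond breaks? C9-O5 breaks, inside the acid. Which bonds form? C9-N2 is a new bond, between the carboxyl carbon and the oxime nitrogen. O5-C8 is a new bond too, between the acid's hydroxyl oxygen and the oxime carbon. C8-N2 drops to a single bond. At the saddle point C9, N2, C8 and O5 form a ring of four atoms. And the product? N2 now bears an acetyl group through C9, beside its hydroxyl group and C8, and C8 now bears the hydroxyl group of O5, beside its methyl group and hydrogen. In this class two molecules meet at the saddle point; level, geometries and harmonic frequencies: B3LYP-D3(BJ)/def2-SVP; ideal gases, 298.15 K, 1 atm each; barriers count from the separated molecules. A free energy of activation holds more than the electronic barrier: the changes in zero-point energy and thermal enthalpy, and the entropy change times minus the temperature. A correction of +13.9 kcal/mol leads from this step's barrier of 47.5 kcal/mol in electronic energy to 61.4 kcal/mol in free energy. The entropy term alone comes to +14.4 kcal/mol: at the saddle point two molecules move as one unit, and free motion has turned into vibration. 65 steps counted for the class: a median correction of +12.3 kcal/mol, four in five between +10.7 kcal/mol and +14.0 kcal/mol; this step's correction lies inside that range. With only the electronic barrier of a further step in hand: add 12.3 kcal/mol, keep 1.7 kcal/mol as margin; at least four of five counted steps lay inside. Checked on this step itself: 59.8 kcal/mol from the rule, 61.4 kcal/mol from the calculation, a distance of 1.6 kcal/mol, inside the margin.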